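In `CC(C)(c1cccc(F)c1)[C:2]#[CH:4].C[S:3][OH:5]>>CC(C)(c1cccc(F)c1)/[CH:2]=[CH:4]/[S@@:3](C)=[O:5]`, two bonds have to form, C2-H5 and C4-S3, and one has to break, O5-H5. C2-C4 is drawn triple in `[CH:4]#[C:2]C(C)(C)c1cccc(F)c1` and double in `C[S@@:3](=[O:5])/[CH:4]=[CH:2]/C(C)(C)c1cccc(F)c1`, and S3-O5 goes from single to double. The hydrogen H5 starts on O5 of `C[S:3][OH:5]` and ends on C2, the alkyne carbon bound to the carbon that holds two methyl groups and the fluorophenyl ring. S3 keeps its methyl group and attaches to C4, the terminal carbon, which keeps its own hydrogen. As drawn, from left to right, this step is a syn addition of a sulfenic acid to an alkyne over five centres, giving the vinyl sulfoxide.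

All of this has to happen through one saddle point. That saddle point and the minima on both sides were optimised at B3LYP-D3(BJ)/def2-SVP, and each other level named below is a single point on those same structures. Three questions are open. How high is the saddle point? How much energy lies between the two sides of the step? And how far do these numbers differ from one level to another?

The level of the structures comes first. For all that is said here, the level is B3LYP-D3(BJ)/def2-SVP in the gas phase, the energies are given in electronic energy and a barrier is counted from the separated molecules, unless something else is named. To reach the saddle point, the two molecules have to cross a barrier of 8.4 kcal/mol in electronic energy above the separated molecules at B3LYP-D3(BJ)/def2-SVP in the gas phase. Between the two ends of the step stands a reaction energy of -26.3 kcal/mol in electronic energy between the separate, relaxed molecules of the two sides at B3LYP-D3(BJ)/def2-SVP in the gas phase.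

What does M06-2X/6-31G(d) give for the same saddle point? The single points there yield a barrier of 14.5 kcal/mol in electronic energy above the separated molecules at M06-2X/6-31G(d)//B3LYP-D3(BJ)/def2-SVP in the gas phase. For the two sides of the step, the calculation has a reaction energy of -26.0 kcal/mol in electronic energy between the separate, relaxed molecules of the two sides at M06-2X/6-31G(d)//B3LYP-D3(BJ)/def2-SVP in the gas phase. How large is the shift against the level of the optimisation? Going from B3LYP-D3(BJ)/def2-SVP to M06-2X/6-31G(d)//B3LYP-D3(BJ)/def2-SVP, in electronic energy in the gas phase, raises the barrier, counted from the separated molecules, by 6.1 kcal/mol.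

One further set of single points remains, on the same structures once again. What is the barrier there? The saddle point comes out with a barrier of 17.4 kcal/mol in electronic energy above the separated molecules at ωB97X-D/6-311+G(d,p)//B3LYP-D3(BJ)/def2-SVP in the gas phase. The two sides of the step stand at a reaction energy of -24.0 kcal/mol in electronic energy between the separate, relaxed molecules of the two sides at ωB97X-D/6-311+G(d,p)//B3LYP-D3(BJ)/def2-SVP in the gas phase. And the shift for this last single point? Going from B3LYP-D3(BJ)/def2-SVP to ωB97X-D/6-311+G(d,p)//B3LYP-D3(BJ)/def2-SVP, in electronic energy in the gas phase, raises the barrier, counted from the separated molecules, by 9.0 kcal/mol. Outside that comparison, for steps of this kind the more reliable ωB97M-V/def2-TZVP puts the reaction energy about 7 kcal/mol lower than ωB97X-D/6-311+G(d,p) does, which would make it about -31 kcal/mol for this step. ωB97M-V/def2-TZVP also gives this step a barrier of 14.9 kcal/mol.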